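Start with what the forecaster had on its desk, and with what it lacked. It could see the two structures, the bonds that change, the level of theory, the medium and the question put to it. It could see no number of the calculation: no energy, no length, no bond order. You get the same view now: `CC[C:3]#[N+:5][S-:6].FC(F)(F)[C:7]#[CH:1]>>CC[c:3]1[n:5][s:6][cH:1][c:7]1C(F)(F)F`.

As drawn, from left to right, this step is a 1,3-dipolar cycloaddition of a nitrile sulfide to an alkyne. Partner A is `CC[C:3]#[N+:5][S-:6]`, which bears C3, N5 and S6, and partner B is `[CH:1]#[C:7]C(F)(F)F`, which bears C1 and C7.

What can you read straight off the drawing? In partner A, C3 carries the ethyl group and is joined to N5 by a triple bond, N5 bears a positive charge and S6 a negative one. In partner B, C7 carries the trifluoromethyl group, C1 carries a hydrogen, and the two are joined by a triple bond. Two bonds form, C3-C7 and S6-C1. The product as drawn holds a five-membered ring, with sulfur and nitrogen side by side.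

What would somebody make of that with no computer at hand? The forecaster reasoned that partner A should be a reactive species. It argued that the product should lie strongly downhill of the starting materials. It concluded that the transition state should come early, with both new bonds still long. The forecaster judged that the barrier above the complex of the two partners should be low. How long should the two new bonds be at the saddle point? The forecaster reasoned that sulfur should be soft and diffuse and that a sulfur-carbon bond should be long by nature. It concluded that S6-C1 should stand at the greater distance, with C3-C7 somewhat shorter in absolute terms. It inferred a figure for each distance and for the barrier.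

Now leave all that behind and open the calculation. It finds a saddle point with a single imaginary frequency of 304i cm-1. Along the path the bonds change in one stage. What are the atoms doing in that motion? C3-C7 makes up 70% of the stretching of the two forming bonds in the imaginary mode, and S6-C1 makes up 30% of the stretching of the two forming bonds in the imaginary mode.

Take the two distances one at a time. The optimised structure has C3-C7 at 2.41 Å at the transition state. The forecast of 2.32 Å for C3-C7 came out 0.09 Å too short, which counts as a hit. Its partner contact comes next, with S6-C1 at 2.67 Å. The forecast of 2.45 Å for S6-C1 came out 0.22 Å too short. For scale, you can set beside these C3-C7 at 1.44 Å at the product end of the path and S6-C1 at 1.72 Å.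

Now for the energies. What follows is electronic energy with zero-point energy at ωB97M-V/def2-TZVP on geometries from B3LYP-D3(BJ)/def2-SVP in the gas phase wherever nothing else is named, with each barrier counted from the complex of the two partners. How high is the climb from that complex? The barrier in electronic energy with zero-point energy above the complex of the two partners in the gas phase, always with the saddle point and the minima on both sides as optimised at B3LYP-D3(BJ)/def2-SVP, comes to 9.2 kcal/mol at B3LYP-D3(BJ)/def2-SVP, 8.3 kcal/mol at PBE0-D3(BJ)/def2-SVP, 9.1 kcal/mol at PBE0-D3(BJ)/def2-TZVP, 13.5 kcal/mol at ωB97X-D/def2-TZVP and 11.9 kcal/mol at ωB97M-V/def2-TZVP. The blind forecast of 11.0 kcal/mol for the barrier in electronic energy with zero-point energy above the complex of the two partners at ωB97M-V/def2-TZVP//B3LYP-D3(BJ)/def2-SVP in the gas phase came out 0.9 kcal/mol too low, which counts as a hit. And the step as a whole? Here the calculation arrives at a reaction energy of -82.8 kcal/mol in electronic energy with zero-point energy between the minima at the two ends of the path at ωB97M-V/def2-TZVP//B3LYP-D3(BJ)/def2-SVP in the gas phase.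

What does it cost to distort each partner into its saddle-point shape? The electronic distortion energy of partner A at B3LYP-D3(BJ)/def2-SVP in the gas phase, 9.6 kcal/mol, and that of partner B, 8.7 kcal/mol, are about the same. Set against that cost, you have an electronic interaction energy of -17.6 kcal/mol between the two distorted partners at the transition state at B3LYP-D3(BJ)/def2-SVP in the gas phase. Which pair of frontier orbitals stands closer in energy? The gap from the HOMO of partner B to the LUMO of partner A at B3LYP-D3(BJ)/def2-SVP, 8.6 eV, is larger than the gap from the HOMO of partner A to the LUMO of partner B at B3LYP-D3(BJ)/def2-SVP, 5.4 eV.

Next come charges and bond orders, and one convention applies to both. By bond order is meant the Wiberg bond order in the IAO basis, by charge the IAO charge, at B3LYP-D3(BJ)/def2-SVP. Does charge pass between the partners? Partner A has given up 0.13 e of charge at the transition state, and partner B has taken up 0.13 e of charge at the transition state. What do the new contacts look like in these terms? The saddle point has a C3-C7 bond order of 0.19 at the transition state and an S6-C1 bond order of 0.26. And the two bonds drawn as triple in the partners? There you find a C3-N5 bond order of 2.26 and a C7-C1 bond order of 2.60.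

Last question: how far along the path does this saddle point stand? C3-C7 has made 16% of its change in bond order, and S6-C1 has made 20% of its change in bond order. On average the two forming bonds stand at 18% of their change in bond order, with a synchronicity of 0.88 at the transition state. The blind forecast that the transition state would be early holds: the transition state is early.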